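`CC[c:6]1o[cH:5][cH:8][cH:4]1.CC(=O)OC[CH:3]=[O:7]`

Two substituted rings open this case: a furan with an ethyl group on C6, `CC[c:6]1o[cH:5][cH:8][cH:4]1`, and one with bromine at that position, `Br[c:6]1o[cH:5][cH:8][cH:4]1`. Each meets the aldehyde `CC(=O)OC[CH:3]=[O:7]`, whose carbonyl carbon C3 carries the acetoxymethyl group. The ethyl member is drawn as `CC[c:6]1o[cH:5][cH:8][cH:4]1.CC(=O)OC[CH:3]=[O:7]>>CC[C@:6]12O[C@H:5]([CH:8]=[CH:4]1)[C@H:3](COC(C)=O)[O:7]2`, and the bromo member as `Br[c:6]1o[cH:5][cH:8][cH:4]1.CC(=O)OC[CH:3]=[O:7]>>CC(=O)OC[C@@H:3]1[C@H:5]2O[C@:6](Br)([CH:4]=[CH:8]2)[O:7]1`. Two bonds form: C5-C3 joins the ring to the carbonyl carbon, and C6-O7 joins the ring to the carbonyl oxygen. In the same step C3-O7 drops to a single bond, C5-C8 and C4-C6 drop to single bonds, and C8-C4 rises to a double bond. The products are `CC[C@@:6]12[CH:4]=[CH:8][C@@H:5](O1)[C@H:3](COC(C)=O)[O:7]2` and `CC(=O)OC[C@H:3]1[O:7][C@@:6]2(Br)[CH:4]=[CH:8][C@@H:5]1O2`. The one difference between the members stands on C6, an atom that gains a bond, and C5, the other ring carbon beside the ring oxygen, carries a hydrogen in both.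

The forecaster reasoned that the barrier would depend on how well the furan could push electron density toward the carbonyl carbon. It reasoned that positive charge would develop on C6 at the transition state. An ethyl group there should act as a donor and should raise the occupied frontier orbital of the furan. Bromine was thought to reduce the nucleophilicity of the furan and to work against that charge. The forecaster concluded that the ethyl member would have the lower barrier by a gap of its own estimate, and it reasoned that the electronic difference between the two groups on C6 would decide the matter.

Energies are given in electronic energy at ωB97M-V/def2-TZVP//B3LYP-D3(BJ)/def2-SVP in the gas phase and a barrier is counted from the separated molecules, unless something else is named. On the order of the two members, the blind forecast that the ethyl member would have the lower barrier holds: the barrier in electronic energy above the separated molecules at ωB97M-V/def2-TZVP//B3LYP-D3(BJ)/def2-SVP in the gas phase for the bromo member, 21.7 kcal/mol, is higher than that for the ethyl member, 19.0 kcal/mol. The blind forecast of 3.0 kcal/mol for the gap by which the ethyl member would lie below the other, both barriers taken in electronic energy above the separated molecules at ωB97M-V/def2-TZVP//B3LYP-D3(BJ)/def2-SVP in the gas phase, came out 0.3 kcal/mol too large, which counts as a hit. Going from the ethyl group to bromine on C6, the barrier in electronic energy above the separated molecules at ωB97M-V/def2-TZVP//B3LYP-D3(BJ)/def2-SVP in the gas phase of the bromo member lies 2.7 kcal/mol above that of the ethyl member.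

At the transition state of each member the reacting atoms form a ring of six atoms, and the shape is endo, with the acetoxymethyl group as the reference. The varied group stands on C6, and the new bond at that atom is C6-O7. The other new bond is C5-C3. By bond order is meant the Wiberg bond order in the IAO basis, at B3LYP-D3(BJ)/def2-SVP. At the transition state of the ethyl member, C6-O7 is less advanced than C5-C3, and at the transition state of the bromo member, C6-O7 is less advanced than C5-C3. Set side by side, the two members are about the same in the C5-C3 distance, the C6-O7 distance, the share of its change in bond order that C5-C3 has made and the share of its change in bond order that C6-O7 has made, all at the transition state. Along the path, the transition state is central in both members. Where the step ends, the reaction energy in electronic energy between the separate, relaxed molecules of the two sides at ωB97M-V/def2-TZVP//B3LYP-D3(BJ)/def2-SVP in the gas phase for the ethyl member, -3.2 kcal/mol, and that for the bromo member, -2.7 kcal/mol, are about the same. The same pair has a second set of barriers: the barrier in electronic energy above the separated molecules at B3LYP-D3(BJ)/def2-SVP in the gas phase for the ethyl member, 16.7 kcal/mol, is lower than that for the bromo member, 19.4 kcal/mol.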